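The question: for the step `Fc1cccc([N:3]=[N+:1]=[N-:5])c1.CN(C)[CH:6]=[CH2:7]>>CN(C)[C@@H:6]1[N:5]=[N:1][N:3](c2cccc(F)c2)[CH2:7]1`, how high is the barrier, how long are the two forming bonds at the transition state, and what does that transition state look like?

The forecaster could see the drawn structures, the bonds that change and what was asked, and it could see no number of the calculation. Partner A is `[N-:5]=[N+:1]=[N:3]c1cccc(F)c1`, which bears N1, N3 and N5, and partner B is `[CH2:7]=[CH:6]N(C)C`, which bears C6 and C7. As drawn, from left to right, this step is a 1,3-dipolar cycloaddition of an azide to an alkene. In the drawing, N3 is the azide nitrogen that carries the fluorinated aryl ring, and N5 is the terminal azide nitrogen. C6 carries the dimethylamino group, and C7 is the methylene end of the alkene. The bonds N3-C7 and N5-C6 form, while N3-N1 and C7-C6 each drop to a single bond. The product holds a five-membered ring of N1, N3, N5, C6 and C7.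

The forecaster reasoned that the dimethylamino group would polarize the alkene and would leave C7 as the nucleophilic carbon. It assumed that the fluorine would make partner A mildly poor in electrons. The forecaster expected the filled orbital of partner B to push into the empty orbital of partner A. It judged that this interaction would be very lopsided. The forecaster expected N3-C7 to be near its final bonding range at the transition state, and it expected N5-C6 to stay long. It reasoned that C6 would be the electron-poorer carbon and that the dimethylamino lone pair would look after the developing charge there. The forecaster argued that strong donation from partner B and a small orbital gap should keep the barrier below that of an unactivated alkene. It also thought that joining C6 to N5 would cost part of the best orbital match and would raise the barrier again. The forecaster concluded that one bond partly formed and the other barely begun would leave a reactant-like geometry, and that the transition state would be early.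

Now the calculation. The path runs in one stage, and its saddle point has a single imaginary frequency of 367i cm-1. Of the stretching of the two forming bonds in the imaginary mode, N3-C7 makes up 49%, and of the stretching of the two forming bonds in the imaginary mode, N5-C6 makes up 51%.

The geometry of that saddle point comes next. It has an N3-C7 distance of 2.07 Å at the transition state, and the forecast of 2.05 Å for N3-C7 came out 0.02 Å too short, which counts as a hit. The other forming bond has an N5-C6 distance of 2.22 Å, and the forecast of 2.50 Å for N5-C6 came out 0.28 Å too long. Once the ring has closed, the optimised structure has an N3-C7 distance of 1.45 Å at the product end of the path and an N5-C6 distance of 1.50 Å.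

How far have the bonds come? By bond order is meant the Wiberg bond order in the IAO basis, by charge the IAO charge, at B3LYP-D3(BJ)/def2-SVP. The forming bonds appear as N3-C7 with a bond order of 0.38 at the transition state and N5-C6 with a bond order of 0.32. Within the old frameworks, the nitrogen chain of partner A has N3-N1 with a bond order of 1.33 and N5-N1 with a bond order of 2.06, and the alkene of partner B has C7-C6 with a bond order of 1.43. N3-C7 has made 39% of its change in bond order, and N5-C6 has made 34% of its change in bond order. On average the two forming bonds stand at 36% of their change in bond order, and the blind forecast that the transition state would be early holds: the transition state is early.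

Electrons also pass between the two molecules. Partner B has given up 0.20 e of charge at the transition state, and partner A has taken up 0.20 e of charge at the transition state.

For the energies, the level is ωB97M-V/def2-TZVP//B3LYP-D3(BJ)/def2-SVP in the gas phase, the energies are given in electronic energy and a barrier is counted from the separated molecules, unless something else is named. Among the frontier orbitals, partner B has the HOMO of partner B at -5.3 eV at B3LYP-D3(BJ)/def2-SVP, and partner A has the LUMO of partner A at -1.3 eV at B3LYP-D3(BJ)/def2-SVP. Across the pair, the gap from the HOMO of partner B to the LUMO of partner A at B3LYP-D3(BJ)/def2-SVP, 3.9 eV, is smaller than the gap from the HOMO of partner A to the LUMO of partner B at B3LYP-D3(BJ)/def2-SVP, 7.6 eV.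

Both molecules must change shape to reach the saddle point, and the electronic distortion energy of partner A at B3LYP-D3(BJ)/def2-SVP in the gas phase, 26.9 kcal/mol, is larger than that of partner B, 7.9 kcal/mol. The 26.9 kcal/mol of electronic energy to distort partner A, the 7.9 kcal/mol of electronic energy to distort partner B and the electronic interaction energy of -19.1 kcal/mol between them add up to the barrier of 15.7 kcal/mol in electronic energy above the separated molecules at B3LYP-D3(BJ)/def2-SVP in the gas phase.

Over the whole step, the calculation gives a reaction energy of -28.7 kcal/mol at ωB97M-V/def2-TZVP//B3LYP-D3(BJ)/def2-SVP in the gas phase, in electronic energy, between the separate, relaxed molecules of the two sides.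

The climb itself comes out as a barrier of 22.6 kcal/mol at ωB97M-V/def2-TZVP//B3LYP-D3(BJ)/def2-SVP in the gas phase, in electronic energy, above the separated molecules. The blind forecast of 15.0 kcal/mol for the barrier in electronic energy above the separated molecules at ωB97M-V/def2-TZVP//B3LYP-D3(BJ)/def2-SVP in the gas phase came out 7.6 kcal/mol too low.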